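Let us begin at the reactant end of the path, before any bond has started to change. What you have there is an open chain of six carbons, and the whole step, with its reacting atoms labelled, is `C[C:3](/[CH:4]=[CH:5]\[CH:8]=[CH2:1])=[CH2:6]>>C[C:3]1=[CH:4][CH:5]=[CH:8][CH2:1][CH2:6]1`. As drawn, from left to right, this step is a 6 pi electrocyclic ring closure.

Now read the left-hand structure with me, atom by atom. Where are the double bonds? There are three of them, alternating with single bonds along the chain: C3-C6, C4-C5 and C1-C8. The chain ends in two methylene groups, C6 at one terminus and C1 at the other. The central double bond, C4-C5, is drawn cis, with C3 and C8 on the same side of it.

What does the chain carry at its reacting atoms? You will find one methyl group, on C3, and that is the sole substituent. C3 has no hydrogen, C4, C5 and C8 bear one hydrogen each, and C1 and C6 bear two each. Look at the two ends, then: C6 stands directly next to the methyl-bearing carbon, whereas C1 has C8, with its one hydrogen, beside it.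

Now turn to the right-hand structure. What has become of the two ends? They are joined: C1-C6 forms, and it is the one new bond of the step. That closes a ring through C1, C6, C3, C4, C5 and C8. The product is a six-membered carbon ring with two double bonds and a methyl group on one ring carbon.

And the bonds in between? No bond breaks outright here; the other five change their order. C3-C6 drops to a single bond. C1-C8 drops to a single bond, and so does C4-C5. C3-C4 rises to a double bond, and C5-C8 rises to a double bond. You can check this on the ring: its two double bonds are linked through the single bond C4-C5, and C1 and C6 are now neighbouring methylene groups. C3 still holds its methyl group, and that methyl carbon carries no label, its bond to C3 being drawn alike on both sides.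

How far a bond has come means the share that it has made of its change in Wiberg bond order between the path's two ends; energies are electronic, at B3LYP-D3(BJ)/def2-SVP, in the gas phase, counted from the minimum at the reactant end of the path. 20.3 kcal/mol is the barrier, -26.9 kcal/mol the reaction energy. At the saddle point C1-C6 measures 2.27 Å (bond order 0.42). The forming bond has come 41% of its way at the saddle point; the 174 steps of its class computed alike show a median of 40%, eight of ten between 37% and 41%: this step lies at the upper edge of that span. Halved at the median of their reaction energies, -22.7 kcal/mol, these steps show a median of 41% at the saddle points of the more downhill half and of 39% in the other half: in this class the two halves do not part clearly; this step is of the more downhill half. Three classes, computed alike and ordered by their median reaction energies, each with that median and, behind it, the median of how far the bonds have come at its saddle points: a loss of carbon dioxide from a dioxazolone to an isocyanate (the Lossen type), 65 steps: -46.0 kcal/mol, 45%; this step's class, 174 steps: -22.7 kcal/mol, 40%; a Diels-Alder reaction of an azine with an alkene, 210 steps: -7.0 kcal/mol, 42%. At the more reliable ωB97M-V/def2-TZVP the median reaction energy for the Diels-Alder reaction of an azine with an alkene would be about -13 kcal/mol in place of -7.0 kcal/mol.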